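`C[CH:1](N)[C:7](N)=[CH2:3].[CH2:6]=[CH2:5]`

Six atoms make up the ring in which the bonds change at the saddle point: C1, H1, C6, C5, C3 and C7. The two molecules that enter are `C[CH:1](N)[C:7](N)=[CH2:3]` and ethene, `[CH2:6]=[CH2:5]`; what leaves is a single open chain, `C/[C:1](N)=[C:7](/N)[CH2:3][CH2:5][CH3:6]`. In the starting diamine, C1 carries a methyl group, an amino group and H1, and it is joined to C7, which bears the other amino group and the terminal methylene C3. Reading the drawn structures, two bonds form and one breaks. C3-C5 forms between the methylene end and one carbon of ethene, C6-H1 forms at the other carbon, and C1-H1 breaks. Within the same step C3-C7 drops to a single bond, C5-C6 drops to a single bond, and C7-C1 rises to a double bond, so the double bond of the product lies between the two carbons that bear the amino groups.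

The saddle point and the minima on both sides were optimised at B3LYP-D3(BJ)/def2-SVP in the gas phase; every other level enters as a single point on those geometries. Two matters are open. How high is the barrier at each level? By how much does each of the other levels differ from the geometry's own?

On convention, barriers are counted from the separated molecules; unless something else is named they are given in electronic energy, in the gas phase, at B3LYP-D3(BJ)/def2-SVP. For this hydrogen transfer with carbon-carbon bond formation, the barrier in electronic energy above the separated molecules in the gas phase, always with the saddle point and the minima on both sides as optimised at B3LYP-D3(BJ)/def2-SVP, comes to 25.3 kcal/mol at B3LYP-D3(BJ)/def2-SVP, 31.6 kcal/mol at B3LYP/def2-SVP and 32.3 kcal/mol at M06-2X/def2-TZVP.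

The differences against the geometry's own level come next, in the same order of levels. With the same basis set, going from B3LYP-D3(BJ)/def2-SVP to B3LYP/def2-SVP//B3LYP-D3(BJ)/def2-SVP, in electronic energy in the gas phase, raises the barrier, counted from the separated molecules, by 6.3 kcal/mol. For the remaining level, going from B3LYP-D3(BJ)/def2-SVP to M06-2X/def2-TZVP//B3LYP-D3(BJ)/def2-SVP, in electronic energy in the gas phase, raises the barrier, counted from the separated molecules, by 7.0 kcal/mol.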